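How much of a climb stands between this open chain and its ring? I begin with the drawing: `COC(=O)c1ccc([C:6]#[N+:1][CH-:7][C:3](C(F)(F)F)=[O:9])cc1>>COC(=O)c1ccc(-[c:6]2[n:1][cH:7][c:3](C(F)(F)F)[o:9]2)cc1`. As drawn, from left to right, this step is a ring closure of a C-acyl nitrile ylide to an oxazole.

I walk along the chain atom by atom. C6 is joined to N1 by a triple bond. N1 carries the formal plus charge and C7 carries the formal minus charge. C3 bears the trifluoromethyl group and is double-bonded to O9. C6 bears the benzene ring, with the ester group at the para position. One new bond must form, and that bond is C6-O9. The product ring has five atoms. C3-O9 drops to a single bond, and C6-N1 drops to a double bond. C7-C3 gains double-bond character. That is my list of changes, and I commit to it.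

Now the open questions. How close are C6 and O9 at the saddle point? How far has each bond moved there? Do the two closing atoms change their charges on the approach?

I start with distance. The optimised saddle point has C6-O9 measuring 2.47 Å at the transition state. The finished ring has C6-O9 measuring 1.36 Å at the product end of the path.

I fix my terms next: bond orders are Wiberg bond orders in the IAO basis and charges are IAO charges, at B3LYP-D3(BJ)/def2-SVP. The new bond stands at a C6-O9 bond order of 0.18 at the transition state. C6-O9 has made 11% of its change in bond order. The neighbouring bonds show a C7-C3 bond order of 1.28, a C6-N1 bond order of 2.22 and a C3-O9 bond order of 1.59. The saddle point is early.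

Next I check the charges on the two closing atoms. The chain starts with C6 with a charge of 0.19 e at the reactant end of the path and O9 with a charge of -0.46 e. The saddle point carries C6 with a charge of 0.24 e at the transition state and O9 with a charge of -0.47 e.

That settles the structures, and I turn to energies. Here the level is ωB97M-V/def2-TZVP//B3LYP-D3(BJ)/def2-SVP in the gas phase, the energies are given in enthalpy and a barrier is counted from the reactant at its lowest located minimum, unless something else is named. How high is the climb, and how does the figure vary from one functional to another? The barrier in enthalpy above the reactant at its lowest located minimum in the gas phase, always with the saddle point and the minima on both sides as optimised at B3LYP-D3(BJ)/def2-SVP, comes to 0.7 kcal/mol at B3LYP-D3(BJ)/def2-SVP, 2.0 kcal/mol at M06-2X/def2-TZVP, 1.0 kcal/mol at PBE0-D3(BJ)/def2-TZVP, 1.3 kcal/mol at ωB97X-D/def2-TZVP and 0.1 kcal/mol at ωB97M-V/def2-TZVP.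

One question remains: where does the step end? The calculation closes the path with a reaction energy of -45.8 kcal/mol in enthalpy between the reactant and the product, each at its lowest located minimum at ωB97M-V/def2-TZVP//B3LYP-D3(BJ)/def2-SVP in the gas phase.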